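Which bonds change in the step `CC(=O)[N:8]=[S@:7](c1ccccc1)[CH2:2][C:1](C#N)=[CH2:9]>>CC(=O)[N:8]([CH2:9][C:1](C#N)=[CH2:2])[S:7]c1ccccc1`, and between which labelled atoms?

The reactant `[CH2:9]=[C:1](C#N)[CH2:2][S@:7](=[N:8]C(C)=O)c1ccccc1` has an acetyl group on N8 and a phenyl ring on S7, and S7 also carries the methylene carbon C2, while the cyano group sits on C1, the carbon that links C2 to the terminal methylene carbon C9. The product `C=C(C#N)CN(Sc1ccccc1)C(C)=O` is an isomer of the reactant, in which the nitrogen bears the acetyl group, the sulfur with its phenyl ring, and the three-carbon chain.

The step drawn here, read from left to right, is a [2,3] rearrangement of an allyl sulfilimine to an N-allyl sulfenamide.

New on the product side is the bond C9-N8, which joins the terminal carbon of the reactant's chain to the nitrogen. Gone is the bond C2-S7, the one link that held this chain on sulfur in the reactant. Read along the drawn sequence N8, S7, C2, C1, C9, the new bond joins the two ends of that sequence, and the broken one lies between its second and third atoms. Within the chain, C1-C2 rises to a double bond and C9-C1 drops to a single bond, which makes C2 the terminal methylene carbon of the product. The link between sulfur and nitrogen is drawn double in the reactant and single in the product. S7 is drawn as a stereocentre in the reactant, and in the product it has two neighbours, N8 and the phenyl ring.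

For both reaction energies the reactant side's energy is taken off the product side's: a difference between the reactant and the product, each at its lowest located minimum; geometries, harmonic frequencies and energies are all computed at B3LYP-D3(BJ)/def2-SVP in the gas phase; in this class one molecule becomes another. The correction of this step is +1.2 kcal/mol: its reaction energy is -29.3 kcal/mol in electronic energy and -28.1 kcal/mol with zero-point energy. Every vibration keeps some energy even at absolute zero, its zero-point energy, and the correction is the change of that energy; no molecule is gained or lost here, so the correction reflects stiffer or softer vibrations, not more or fewer of them. For the 17,607 computed steps of whatever class in which one molecule becomes another, the largest with 26 non-hydrogen atoms, the middle one of the corrections is 0.0 kcal/mol; four in five stay between -0.9 kcal/mol and +1.9 kcal/mol; a step of an unknown class can go by the rule by the count of molecules: its electronic reaction energy alone, with a margin of 1.9 kcal/mol. Narrowed to this class (70 counted steps) the median correction is +1.1 kcal/mol and four in five fall between +0.6 kcal/mol and +1.3 kcal/mol; this step's own correction lies inside that range. To estimate the reaction energy with zero-point energy of a further step of this class, add 1.1 kcal/mol to its electronic reaction energy and allow a margin of 0.5 kcal/mol (how far that range reaches from its median: at least four in five of the counted steps stay within that margin); the two margins come from how far the corrections scatter; the error of the level itself is in neither. On this step the rule by the count of molecules adds nothing: -29.3 kcal/mol against -28.1 kcal/mol computed, 1.2 kcal/mol apart, inside the count's margin of 1.9 kcal/mol. With the class's median instead, -29.3 kcal/mol plus 1.1 kcal/mol makes -28.2 kcal/mol, 0.1 kcal/mol away from the computed -28.1 kcal/mol, inside the class's margin of 0.5 kcal/mol; the nearer estimate is the class's. A basis as small as def2-SVP describes oxidised sulfur poorly. With the geometries unchanged, a better level, ωB97M-V/def2-TZVP, gives this step an electronic reaction energy of -22.8 kcal/mol.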